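Which bonds are made and which are broken in `COC(=O)[C:3]1=[C:5]([N+](=O)[O-])[C@H:1]2O[C@@H:7]1[CH:6]=[CH:8]2>>COC(=O)[c:3]1[c:5]([N+](=O)[O-])[cH:1]o[cH:7]1.[CH:8]#[CH:6]`?

As drawn, from left to right, this step is a retro-Diels-Alder loss of an alkyne from a 7-oxanorbornadiene to a furan.

Two bonds have to break, C1-C8 and C7-C6, and both are single bonds of the reactant `COC(=O)[C:3]1=[C:5]([N+](=O)[O-])[C@@H:1]2[CH:8]=[CH:6][C@H:7]1O2`. No pair of atoms that stands apart in the reactant becomes bonded in the products; what is made here is bond order between atoms already joined. C1-C5 rises to a double bond, and C3-C7 rises to a double bond. C5-C3 drops to a single bond. C6-C8 is a double bond in the reactant and a triple bond in the alkyne `C#C`.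

The reactant is bicyclic. Its six-membered carbon ring runs through C1, C5, C3, C7, C6 and C8, and one oxygen atom bridges C1 and C7, so that two five-membered rings share that oxygen. The oxygen stays bonded to C1 and to C7 on both sides of the arrow.

C1 and C7 are the two bridgehead carbons, and each bears one hydrogen. C3 bears the methyl ester group and C5 bears the nitro group, and these two carbons share the substituted double bond of the reactant. C6 and C8 share the other double bond, and each of them bears one hydrogen and no further group. The alkyne therefore carries neither substituent, and both groups stay on the ring.

The furan `COC(=O)[c:3]1[cH:7]o[cH:1][c:5]1[N+](=O)[O-]` is a newly aromatic five-membered ring that holds the oxygen, with the ester group on C3 next to the nitro group on C5, and one hydrogen each on C1 and C7.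

Counted from the reactant at its lowest located minimum; in this class one molecule passes through the saddle point; all at B3LYP-D3(BJ)/def2-SVP, geometries and harmonic frequencies too, as an ideal gas at 298.15 K and 1 atm.

From electronic to Gibbs free energy a barrier adds three changes: zero-point energy, thermal enthalpy, and entropy times minus the temperature.

A correction of -4.1 kcal/mol leads from 36.6 kcal/mol in electronic energy to 32.5 kcal/mol in free energy.

One molecule keeps its translation and nearly all its rotation: the entropy term alone comes to -1.4 kcal/mol.

196 reactions counted for the class: a median correction of -3.8 kcal/mol, four in five between -4.4 kcal/mol and -3.0 kcal/mol; here it lies inside that range.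

For a further reaction of the class: its electronic barrier less 3.8 kcal/mol, margin 0.8 kcal/mol: enough in at least four of five counted reactions.

Here: 36.6 kcal/mol less 3.8 kcal/mol leaves 32.8 kcal/mol, against 32.5 kcal/mol computed: 0.3 kcal/mol apart, inside the margin.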